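The question is which bonds change between which atoms in the reaction `C/[N+:9]([CH2-:8])=[CH:2]\C#N.COC(=O)[CH:3]=[CH2:1]>>COC(=O)[C@H:3]1[C@H:2](C#N)[N:9](C)[CH2:8][CH2:1]1`, and how high the barrier of this step is. In the ylide `C/[N+:9]([CH2-:8])=[CH:2]\C#N`, C2 carries one hydrogen and the cyano group and is double-bonded to N9. N9 carries a methyl group and the formal positive charge, and C8 is a methylene end bonded to N9, with the formal negative charge. In the alkene `COC(=O)[CH:3]=[CH2:1]`, C3 carries one hydrogen and the methyl ester group, while C1 is the unsubstituted methylene end of the double bond. As drawn, from left to right, this step is a 1,3-dipolar cycloaddition of an azomethine ylide to an alkene.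

The reacting carbons of the ylide, C2 and C8, stand on either side of N9, and the reacting carbons of the alkene, C3 and C1, are joined to each other. Two bonds form, C2-C3 and C8-C1. The new bond C2-C3 links the carbon with the cyano group to the carbon with the ester group, and the new bond C8-C1 links the two methylene ends. In the same step, C3-C1 and C2-N9 each drop to a single bond. The product `COC(=O)[C@H:3]1[C@H:2](C#N)[N:9](C)[CH2:8][CH2:1]1` has a new five-membered ring of four carbons and one nitrogen, and the formal charges of the ylide are gone from it. In that ring, C3 bears the ester group and one hydrogen, C2 bears the cyano group and one hydrogen, and N9 bears the methyl group; C2 and C3 are stereocentres as drawn. Gas phase, electronic energies, barriers from the complex of the two partners; the geometries come from B3LYP-D3(BJ)/def2-SVP. The path computed for this step runs through the exo saddle point. At B3LYP-D3(BJ)/def2-SVP the saddle point lies 8.0 kcal/mol below the separated molecules and above the complex to which they first bind, 9.1 kcal/mol below them: the barriers here count from that complex. Keep basis-set superposition in mind: with a double-zeta basis, partners that sit close use each other's basis functions, so the complex and the saddle point both come out a few kcal/mol too low relative to the separated molecules. This step's barrier is 1.1 kcal/mol at B3LYP-D3(BJ)/def2-SVP and 1.9 kcal/mol at B3LYP-D3(BJ)/def2-TZVP: it moves by +0.8 kcal/mol. In its class, 308 steps computed alike, the same change comes to +1.4 kcal/mol in the median and to between +0.8 kcal/mol and +1.9 kcal/mol in eight of ten: this step lies at the lower edge of that span. Add the class's median to a barrier at B3LYP-D3(BJ)/def2-SVP: in eight of ten or more of these steps the sum lay within 0.6 kcal/mol of the barrier at B3LYP-D3(BJ)/def2-TZVP; on a next step of the class allow for as much. For this step too the sum came within the allowance: 2.5 kcal/mol, 0.6 kcal/mol from its barrier at B3LYP-D3(BJ)/def2-TZVP; taken as it is, the barrier at B3LYP-D3(BJ)/def2-SVP misses that at B3LYP-D3(BJ)/def2-TZVP by 0.8 kcal/mol; this step is itself among the 308 steps counted.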